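Let us start with what is drawn. In `F[C:8]1=[CH:1][C@H:6]2CC[C@@H:7]1[C:4]2=[O:5]` a carbonyl carbon, C4, bridges two bridgehead carbons, C6 and C7. C6 is joined to C1 and C7 to C8, and these two alkene carbons are joined to each other. The fluorine sits on C8, next to the bridgehead C7; C1 bears only hydrogen. A two-carbon saturated chain ties C6 and C7 on the other side. The products are `[C-:4]#[O+:5]` and the diene `F[C:8]1=[CH:7]CC[CH:6]=[CH:1]1`. C6-C4 breaks and C7-C4 breaks. C6-C1 rises to a double bond, C8-C7 rises to a double bond, C4-O5 rises to a triple bond, and C1-C8 drops to a single bond.

What would one expect from the structures alone? The forecaster reasoned that the cost should lie in stretching both bridge bonds before the new diene and the bond within carbon monoxide have developed. It reasoned that the energy stored in the one-carbon bridge would ease that cost, so the barrier should lie under that of an ordinary bond homolysis. The fluorine was expected to matter only slightly, since the forecaster thought of its carbon as no breaking centre. For the reaction energy, the forecaster argued that opening the bicycle, the conjugated diene and the carbon monoxide bond would outweigh the loss of two carbon-carbon bonds and the carbonyl pi bond, though it was mistaken to count that pi bond as lost, since carbon monoxide keeps it.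

Now we need a convention: unless something else is named, an energy here is an electronic energy at ωB97M-V/def2-TZVP on geometries from B3LYP-D3(BJ)/def2-SVP in the gas phase, and a barrier is counted from the reactant at its lowest located minimum. For the saddle point the calculation gives a 36.2 kcal/mol barrier in electronic energy above the reactant at its lowest located minimum at ωB97M-V/def2-TZVP//B3LYP-D3(BJ)/def2-SVP in the gas phase. On the height of that climb, the blind forecast of 30.0 kcal/mol for the barrier in electronic energy above the reactant at its lowest located minimum at ωB97M-V/def2-TZVP//B3LYP-D3(BJ)/def2-SVP in the gas phase lies 6.2 kcal/mol under the calculated value. The blind forecast of -18.0 kcal/mol for the reaction energy in electronic energy between the separate, relaxed molecules of the two sides at ωB97M-V/def2-TZVP//B3LYP-D3(BJ)/def2-SVP in the gas phase lies 22.7 kcal/mol under the calculated value.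

Next we walk through the kinds of energy. With vibrations at their zero level, going from electronic energy to electronic energy with zero-point energy at B3LYP-D3(BJ)/def2-SVP in the gas phase lowers the barrier, counted from the reactant at its lowest located minimum, by 2.5 kcal/mol. The enthalpy of activation is the difference between saddle point and reactant once zero-point and thermal contributions are added to the electronic energy. For this ketone, going from electronic energy to enthalpy at B3LYP-D3(BJ)/def2-SVP in the gas phase lowers the barrier, counted from the reactant at its lowest located minimum, by 2.1 kcal/mol. One kind further we write on the board a 33.1 kcal/mol barrier in free energy (harmonic, 1 atm) above the reactant at its lowest located minimum at ωB97M-V/def2-TZVP//B3LYP-D3(BJ)/def2-SVP in the gas phase. Treating the low modes differently leaves us with a 33.2 kcal/mol barrier in free energy (low modes after Grimme, 1 atm) above the reactant at its lowest located minimum at ωB97M-V/def2-TZVP//B3LYP-D3(BJ)/def2-SVP in the gas phase. At the other standard state we find a 33.1 kcal/mol barrier in free energy (harmonic, 1 M) above the reactant at its lowest located minimum at ωB97M-V/def2-TZVP//B3LYP-D3(BJ)/def2-SVP in the gas phase.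

Then the starting point of the count. Following the path back from the saddle point, we arrive at a 36.2 kcal/mol barrier in electronic energy above the minimum at the reactant end of the path at ωB97M-V/def2-TZVP//B3LYP-D3(BJ)/def2-SVP in the gas phase.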